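`CO[C:7]1=[C:2](c2ccccn2)[CH2:1][N:8]=[N:9][CH2:4]1>>CO[C:7]([C:2](c1ccccn1)=[CH2:1])=[CH2:4].[N:8]#[N:9]`

`CO[C:7]1=[C:2](C(F)(F)F)[CH2:1][N:8]=[N:9][CH2:4]1>>CO[C:7]([C:2](C(F)(F)F)=[CH2:1])=[CH2:4].[N:8]#[N:9]`

Taken from left to right as drawn, each of the two reactions is a retro-Diels-Alder loss of dinitrogen from a 3,6-dihydropyridazine to a diene.

The single change between the two structures is the group on C2: a 2-pyridyl group in the 2-pyridyl member, a trifluoromethyl group in the trifluoromethyl member. On the left-hand side of each reaction stands one molecule, a six-membered ring that holds two adjacent nitrogen atoms. On the right-hand side stand two molecules, an open-chain diene and dinitrogen. The bonds C1-N8 and C4-N9 of the left-hand side are gone from the right-hand side, and the ring with them. The right-hand side has double bonds between C1 and C2 and between C7 and C4, where the left-hand side has single bonds, and a triple bond between N9 and N8, where the left-hand side has a double bond. C2-C7, double on the left, is single on the right. The group that differs is attached to C2 on both sides, an atom whose bonds change. In the ring, C2 stands next to C1, the carbon of the broken bond C1-N8. In the diene, C2 is an inner carbon, joined to the methylene end C1 and to C7.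

The four numbers rest on the structures optimised at B3LYP-D3(BJ)/def2-SVP, on which the harmonic frequencies are computed at the same level; the level B3LYP-D3(BJ)/def2-SVP and the gas phase are common to the four reaction energies; either member's reaction energy is a difference between the separate, relaxed molecules of the two sides: right-hand side less left-hand side; two reaction energies within 1.0 kcal/mol of each other are too close to call; otherwise the more negative one is named as the lower; free energy is meant at 298.15 K, with each molecule as an ideal gas at 1 atm; both reactions split one molecule into two; the entropy gained with the new free motion enters only the free energy, with a minus sign.

The 2-pyridyl member has a reaction energy of -30.1 kcal/mol in electronic energy, the trifluoromethyl member one of -33.7 kcal/mol: a difference of 3.6 kcal/mol, and the trifluoromethyl member lies lower.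

In free energy the reaction energy of the 2-pyridyl member is -44.3 kcal/mol and that of the trifluoromethyl member -48.4 kcal/mol: a difference of 4.1 kcal/mol, and the trifluoromethyl member lies lower.

The difference, the trifluoromethyl member's reaction energy less the 2-pyridyl member's, is itself a reaction energy: that of a formal exchange, the trifluoromethyl member's reaction run forwards and the 2-pyridyl member's run backwards.

Between electronic energy and free energy the shifts in reaction energy are -14.2 kcal/mol for the 2-pyridyl member, -14.7 kcal/mol for the trifluoromethyl member; the difference was -3.6 kcal/mol and becomes -4.1 kcal/mol: a change of 0.5 kcal/mol.

In this class, where 315 pairs of 253 reactions are counted, the median shift of a reaction energy is 14.8 kcal/mol in size, the median change of a difference 0.4 kcal/mol; eight in ten differences change by 0.8 kcal/mol or less; for the 240 pairs that can be ranked in electronic energy, the ranking in free energy is the same in 216, reversed in none and too close to call in 24; this pair was itself counted for the class.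

Given a further pair from this class, the difference in free energy can be put equal to the one in electronic energy, a rule that is off by 0.8 kcal/mol or less eight times out of ten; the ranking is kept in 216 of 240 ranked pairs; one reaction energy alone shifts by 14.8 kcal/mol in the median, at least double the 0.4 kcal/mol of a difference; the counts compare one setting with the other and give no verdict on the harmonic treatment.

For this pair the rule is off by 0.5 kcal/mol, a miss within the 0.8 kcal/mol that covers eight pairs in ten; the trifluoromethyl member stays the lower member, in electronic energy and in free energy.

How often such an estimate holds was counted on some computed cases of the class; for further cases it may hold less often.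

On the same geometries the more reliable ωB97M-V/def2-TZVP gives electronic reaction energies of -38.1 kcal/mol for the 2-pyridyl member and -40.5 kcal/mol for the trifluoromethyl member.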